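Notes for later: the bonds to make and break, read off the reaction as drawn: `CO[C@H:2](C)[CH2:1][S@:3](C)=[O:8]>>CO[C:2](C)=[CH2:1].C[S:3][OH:8]`.

The step drawn here, read from left to right, is a sulfoxide syn elimination.

The list of changes: H2-O8 forms, H2-C2 breaks, C1-S3 breaks, C2-C1 rises to a double bond, and S3-O8 drops to a single bond. So two bonds break and one forms, and the C2-C1 and S3-O8 changes count in neither of those.

The reactant, `CO[C@H:2](C)[CH2:1][S@:3](C)=[O:8]`, is one open-chain molecule with no formal charge drawn anywhere. C2 is drawn as a stereocentre, and it bears four different things: a methoxy group, a methyl group, H2 and the methylene carbon C1. C1 carries two hydrogens and links C2 to S3. S3 also has a stereo mark, and it bears a methyl group, O8 and C1.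

Reading along the reacting atoms gives a chain: C2, C1, S3, O8. H2 is on C2 at one end of that chain, and O8 is the other end. H2 therefore changes partner from C2 to O8, and the chain comes apart at C1-S3. The methoxy group and both methyl groups carry no labels on their atoms, and none of their bonds stands in the list of changes.

Two molecules come out of the one, and no stereo mark remains in either. The alkene `[CH2:1]=[C:2](C)OC` has C1 as a methylene end, double-bonded to C2, and C2 now bears the methoxy and methyl groups and no hydrogen. The other product, `C[S:3][OH:8]`, is methanesulfenic acid: S3 bears its methyl group and O8, and O8 now bears the former H2.

Counted from the reactant at its lowest located minimum; in this class one molecule passes through the saddle point; all at B3LYP-D3(BJ)/def2-SVP, geometries and harmonic frequencies too, as an ideal gas at 298.15 K and 1 atm. Added here are the changes in zero-point energy and thermal enthalpy and the entropy term, which is minus the temperature times the change in entropy. This reaction's barrier: 27.4 kcal/mol in electronic energy, 23.2 kcal/mol in free energy; the correction is -4.2 kcal/mol. Four in five of 66 counted reactions of the class show a correction from -4.8 kcal/mol to -3.1 kcal/mol, median -4.0 kcal/mol; here it lies inside that range. What to try on a further reaction of the class: take off 4.0 kcal/mol, allow a margin of 0.9 kcal/mol; at least four cases in five stayed inside that. 27.4 kcal/mol less 4.0 kcal/mol leaves 23.4 kcal/mol; computed: 23.2 kcal/mol; the gap, 0.2 kcal/mol, lies inside the margin.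

How often such an estimate holds was counted on some computed cases of the class; for further cases it may hold less often.

B3LYP-D3(BJ)/def2-SVP puts this step's electronic barrier too low: on the same geometries ωB97M-V/def2-TZVP gives 39.7 kcal/mol.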